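Start with what sits on the reacting atoms in `COC(=O)C[C:9](=[O:5])[CH:2]=[C:4]=[O:7].[CH:10]#[CH:1]>>COC(=O)C[c:9]1[o:5][cH:10][cH:1][c:4](=[O:7])[cH:2]1`. On the left, C9 bears the carbonyl oxygen O5 and a methylene that leads on to a methyl ester group. C2 carries one hydrogen and links C9 to C4, the ketene carbon, which bears O7. The partner is acetylene, whose carbons C10 and C1 carry one hydrogen each.

Which bonds have to change? Two bonds must form: O5-C10 and C4-C1. As drawn, C9-C2 rises to a double bond, while O5-C9 and C2-C4 drop to a single bond and C10-C1 drops from a triple to a double bond. The product holds a six-membered ring.

The step drawn here, read from left to right, is a [4+2] cycloaddition of an alpha-oxoketene with an alkyne to a 4H-pyran-4-one.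

What could one expect from these structures alone? The forecaster judged the ketene a strongly polarized and very reactive component. It reasoned that the electrophilic ketene carbon would lower the cost of bond formation. It also reasoned that acetylene would be a poor partner without a polarizing substituent. The barrier should then be higher than with a carbonyl partner. The forecaster reasoned that the triple bond and the cumulated ketene would both be consumed. Two strong single bonds and a conjugated ring should come in exchange. The reaction energy should therefore be very negative.

How high is the barrier? In what comes now, what follows is electronic energy at ωB97M-V/def2-TZVP on geometries from B3LYP-D3(BJ)/def2-SVP in the gas phase wherever nothing else is named, with each barrier counted from the separated molecules. For this saddle point the calculation finds a 23.1 kcal/mol barrier in electronic energy above the separated molecules at ωB97M-V/def2-TZVP//B3LYP-D3(BJ)/def2-SVP in the gas phase. The blind forecast of 27.0 kcal/mol for the barrier in electronic energy above the separated molecules at ωB97M-V/def2-TZVP//B3LYP-D3(BJ)/def2-SVP in the gas phase lies 3.9 kcal/mol over the calculated value.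

Does that figure depend on the level of theory? With the saddle point and the minima on both sides kept as optimised at B3LYP-D3(BJ)/def2-SVP, the barrier in electronic energy above the separated molecules in the gas phase comes to 15.3 kcal/mol at B3LYP-D3(BJ)/def2-SVP, 20.2 kcal/mol at M06-2X/6-31G(d), 14.8 kcal/mol at PBE0-D3(BJ)/def2-SVP, 20.8 kcal/mol at ωB97X-D/def2-SVP and 23.1 kcal/mol at ωB97M-V/def2-TZVP.

What does each level do against the one that made the geometries? In electronic energy in the gas phase, the change from B3LYP-D3(BJ)/def2-SVP to M06-2X/6-31G(d)//B3LYP-D3(BJ)/def2-SVP raises the barrier, counted from the separated molecules, by 4.9 kcal/mol. Next, in electronic energy in the gas phase, the change from B3LYP-D3(BJ)/def2-SVP to ωB97X-D/def2-SVP//B3LYP-D3(BJ)/def2-SVP raises the barrier, counted from the separated molecules, by 5.5 kcal/mol. For the third comparison, in electronic energy in the gas phase, the change from B3LYP-D3(BJ)/def2-SVP to PBE0-D3(BJ)/def2-SVP//B3LYP-D3(BJ)/def2-SVP moves the barrier, counted from the separated molecules, by 0.5 kcal/mol, which counts as about the same.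

How does a continuum around the molecules shift the barrier? Toluene comes first: going from the gas phase to a conductor-like polarizable continuum model of toluene at B3LYP-D3(BJ)/def2-SVP, in electronic energy, raises the barrier, counted from the separated molecules, by 1.4 kcal/mol, and going from the gas phase to the SMD (solvation model based on density) continuum model of toluene at B3LYP-D3(BJ)/def2-SVP, in electronic energy, moves the barrier, counted from the separated molecules, by 0.8 kcal/mol, which counts as about the same. Acetonitrile comes next: going from the gas phase to a conductor-like polarizable continuum model of acetonitrile at B3LYP-D3(BJ)/def2-SVP, in electronic energy, raises the barrier, counted from the separated molecules, by 2.6 kcal/mol, and going from the gas phase to the SMD (solvation model based on density) continuum model of acetonitrile at B3LYP-D3(BJ)/def2-SVP, in electronic energy, raises the barrier, counted from the separated molecules, by 1.9 kcal/mol.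

Where does the step lead? The path ends with a -52.4 kcal/mol reaction energy in electronic energy between the minima at the two ends of the path at ωB97M-V/def2-TZVP//B3LYP-D3(BJ)/def2-SVP in the gas phase. The same path also carries a -56.3 kcal/mol reaction energy in electronic energy between the minima at the two ends of the path at B3LYP-D3(BJ)/def2-SVP in the gas phase. The step overall has a -56.9 kcal/mol reaction energy in electronic energy between the separate, relaxed molecules of the two sides at ωB97M-V/def2-TZVP//B3LYP-D3(BJ)/def2-SVP in the gas phase. The blind forecast of -58.0 kcal/mol for the reaction energy in electronic energy between the separate, relaxed molecules of the two sides at ωB97M-V/def2-TZVP//B3LYP-D3(BJ)/def2-SVP in the gas phase lies 1.1 kcal/mol under the calculated value and counts as a hit.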